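I start from the drawing: `C[Si](C)(C)[CH:3]=[N+:9]=[N-:7].C[C:5]#[C:8]C(F)F>>C[Si](C)(C)[C@H:3]1[N:9]=[N:7][C:5](C)=[C:8]1C(F)F`.

The forecaster thought of C3 as the nucleophilic end of the dipole.

As drawn, from left to right, this step is a 1,3-dipolar cycloaddition of a diazo compound to an alkyne.

Partner A is `C[Si](C)(C)[CH:3]=[N+:9]=[N-:7]`, which bears C3, N7 and N9, and partner B is `C[C:5]#[C:8]C(F)F`, which bears C5 and C8.

I read the atoms one by one. C3 carries the trimethylsilyl group and a hydrogen. C3 is joined to N9. N9 stands in the middle of the chain, and N7 stands at its end. C5 carries a methyl group. C8 carries the difluoromethyl group. C5 and C8 share the triple bond. That is three atoms from one molecule and two from the other. Two bonds form, C3-C8 and N7-C5, so a ring of five atoms closes. C3-N9 drops to a single bond. C8-C5 ends as a double bond in that ring.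

Now I follow the forecaster through the rest of its reasoning. The trimethylsilyl group should push electron density toward C3. The forecaster reasoned that the two fluorines would withdraw electron density inductively. It then took C8 for the more electrophilic alkyne carbon and the natural partner for C3, probably mistakenly, since a difluoromethyl group usually makes the far carbon, here C5, the more electrophilic one. It also assumed, probably wrongly, that the methyl group on C5 would make that end richer and better suited to a weaker bond to N7; a methyl group usually enriches the far carbon, here C8. The forecaster expected C3-C8 to be clearly more advanced than N7-C5 at the saddle point.

The barrier comes next in that reasoning. The forecaster judged the alkyne to be only mildly activated by the difluoromethyl group. It reasoned that an internal alkyne would add to the cost. The silyl group should add a further cost as C3 approaches the substituted C8. It expected the entropy lost in organizing the two partners to count as well.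

One question remains, the place of the saddle point. It pictured both bonds as still long and the pi systems as largely intact. It assumed that considerable charge transfer would have begun by then. The forecaster concluded that the transition state would sit centrally between reactants and product.

I write that down and turn to the calculation. The path has a single stage. The saddle point carries a single imaginary frequency of 421i cm-1.

I take the carbon-carbon bond. The optimised structure has a C3-C8 distance of 2.24 Å at the transition state. The forecast of 2.25 Å for C3-C8 is 0.01 Å longer than the calculated value and counts as a hit.

Next comes the nitrogen end. Here the calculation has an N7-C5 distance of 2.29 Å. The forecast of 2.60 Å for N7-C5 is 0.31 Å longer than the calculated value.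

For scale, the ring has a C3-C8 distance of 1.47 Å at the product end of the path and an N7-C5 distance of 1.41 Å.

Now I want bond orders. By bond order is meant the Wiberg bond order in the IAO basis, by charge the IAO charge, at B3LYP-D3(BJ)/def2-SVP. The bond order of C3-C8 at the transition state, 0.31, and that of N7-C5, 0.27, are about the same. On the dipole and the alkyne I read a bond order of 1.34 for C3-N9 at the transition state, a bond order of 2.44 for C8-C5 and a bond order of 2.26 for N9-N7.

How far have the forming bonds come? C3-C8 has made 29% of its change in bond order, and N7-C5 has made 22% of its change in bond order. On average the two forming bonds stand at 26% of their change in bond order. The same structure has a synchronicity of 0.88 at the transition state.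

That brings me to the place of the saddle point on the path. The blind forecast that the transition state would be central does not hold: the saddle point is early.

Which frontier pair lies closer? The gap from the HOMO of partner A to the LUMO of partner B at B3LYP-D3(BJ)/def2-SVP, 6.2 eV, is smaller than the gap from the HOMO of partner B to the LUMO of partner A at B3LYP-D3(BJ)/def2-SVP, 6.7 eV.

Last come the energies. The level is ωB97X-D/def2-TZVP//B3LYP-D3(BJ)/def2-SVP in the gas phase, the energies are given in free energy (low modes after Grimme, 1 atm) and a barrier is counted from the complex of the two partners, unless something else is named. Between the two ends the calculation has a reaction energy of -47.3 kcal/mol between the minima at the two ends of the path, in free energy (low modes after Grimme, 1 atm) at ωB97X-D/def2-TZVP//B3LYP-D3(BJ)/def2-SVP in the gas phase.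

I check the medium once. At B3LYP-D3(BJ)/def2-SVP, in electronic energy, the SMD (solvation model based on density) continuum model of acetonitrile in place of the gas phase moves the barrier, counted from the complex of the two partners, by 0.3 kcal/mol: the two values count as about the same. At B3LYP-D3(BJ)/def2-SVP, in electronic energy, the SMD (solvation model based on density) continuum model of toluene in place of the gas phase moves the barrier, counted from the complex of the two partners, by 0.1 kcal/mol: the two values count as about the same.

Now the height of the pass itself. One set of structures, the saddle point and the minima on both sides as optimised at B3LYP-D3(BJ)/def2-SVP, gives a barrier in free energy (low modes after Grimme, 1 atm) above the complex of the two partners in the gas phase of 19.0 kcal/mol at B3LYP-D3(BJ)/def2-SVP, 17.9 kcal/mol at PBE0-D3(BJ)/def2-SVP, 19.1 kcal/mol at PBE0-D3(BJ)/def2-TZVP, 21.6 kcal/mol at ωB97X-D/def2-SVP and 23.6 kcal/mol at ωB97X-D/def2-TZVP. The blind forecast of 24.0 kcal/mol for the barrier in free energy (low modes after Grimme, 1 atm) above the complex of the two partners at ωB97X-D/def2-TZVP//B3LYP-D3(BJ)/def2-SVP in the gas phase lies 0.4 kcal/mol over the calculated value and counts as a hit.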